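`[CH2:6]=[CH:2][CH:9]=[CH2:7].CC(=O)OC[CH:8]=[O:4]`

Question: how does a methoxymethyl group on C7 of the diene change the barrier and the transition state when the diene adds across the carbon-oxygen double bond of an aldehyde?

As drawn, the aldehyde carries an acetoxymethyl group on its carbonyl carbon C8, and the diene ends C6 and C7 carry only hydrogen in the first member: `[CH2:6]=[CH:2][CH:9]=[CH2:7].CC(=O)OC[CH:8]=[O:4]>>CC(=O)OC[C@H:8]1[CH2:6][CH:2]=[CH:9][CH2:7][O:4]1`. C6-C8 and C7-O4 form, C2-C9 rises to a double bond, and C6-C2, C9-C7 and C8-O4 each drop to a single bond. The second member's diene, `[CH2:6]=[CH:2]/[CH:9]=[CH:7]/COC`, bears a methoxymethyl group on C7. That is the one change, and C7 is itself an atom of the new C7-O4 bond.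

The forecaster reasoned that an alkyl-type group on C7 would raise the diene's filled frontier orbital and concentrate its largest coefficient on the far end, C6. C6 should then bond readily to the electrophilic carbon C8. The forecaster thought the group would meet only the oxygen end of the aldehyde across C7-O4. The ether oxygen was thought to blunt the donation by induction. The forecaster concluded that the methoxymethyl member would have the lower barrier and put a figure on the gap.

Unless something else is named, an energy here is an electronic energy at ωB97M-V/def2-TZVP on geometries from B3LYP-D3(BJ)/def2-SVP in the gas phase and a barrier is counted from the separated molecules. The members are compared by their exo transition states, and the endo ones are left out. The blind forecast that the methoxymethyl member would have the lower barrier holds: the barrier in electronic energy above the separated molecules at ωB97M-V/def2-TZVP//B3LYP-D3(BJ)/def2-SVP in the gas phase for the methoxymethyl member, 21.6 kcal/mol, is lower than that for the hydrogen member, 25.9 kcal/mol. On the size of the gap, the blind forecast of 1.5 kcal/mol for the gap by which the methoxymethyl member would lie below the other, both barriers taken in electronic energy above the separated molecules at ωB97M-V/def2-TZVP//B3LYP-D3(BJ)/def2-SVP in the gas phase, came out 2.8 kcal/mol too small. Between the two members, the barrier in electronic energy above the separated molecules at ωB97M-V/def2-TZVP//B3LYP-D3(BJ)/def2-SVP in the gas phase of the methoxymethyl member lies 4.3 kcal/mol below that of the hydrogen member.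

Turning to the transition states, bond orders are Wiberg bond orders in the IAO basis and charges are IAO charges, at B3LYP-D3(BJ)/def2-SVP. The group stands on C7, and the two bonds to ask about are C7-O4 and C6-C8. The two members are about the same in the share of its change in bond order that C6-C8 has made, the share of its change in bond order that C7-O4 has made, the charge on C6 and the charge on C8, all at the transition state. At the atom bearing the group, the charge on C7 at the transition state of the methoxymethyl member, 0.00 e, is more positive than that at the transition state of the hydrogen member, -0.12 e. O4, the other atom of C7-O4, carries a charge of -0.44 e on O4 at the transition state of the hydrogen member against a charge of -0.46 e on O4 at the transition state of the methoxymethyl member. The transition state is central in both members.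

At the end of the step, the reaction energy in electronic energy between the separate, relaxed molecules of the two sides at ωB97M-V/def2-TZVP//B3LYP-D3(BJ)/def2-SVP in the gas phase for the hydrogen member, -27.8 kcal/mol, is higher than that for the methoxymethyl member, -29.0 kcal/mol. Finally, the barrier in electronic energy above the separated molecules at B3LYP-D3(BJ)/def2-SVP in the gas phase for the methoxymethyl member, 13.7 kcal/mol, is lower than that for the hydrogen member, 19.9 kcal/mol.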